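For the step `c1cccc2c1cccc2OC[C@@H]1N(c2nc[n:6]c3ncnn23)CCC1.[CH3:2][Cl:9]>>C(Oc1cccc2ccccc12)[C@@H]1N(c2nc[n+:6]([CH3:2])c3n2ncn3)CCC1.[Cl-:9]`, which bonds change, what does the transition state look like, and how high is the barrier?

N6 is a ring nitrogen of the six-membered ring in the fused bicycle. It carries neither a hydrogen nor a substituent, and both of its ring neighbours are carbons. One of these bears a hydrogen; the other is the fusion carbon shared with the five-membered ring. Across the six-membered ring from N6, a carbon bears the nitrogen of a saturated five-membered ring. The carbon next to that nitrogen bears a methylene group, linked through oxygen to a naphthalene ring. In the other reactant, C2 is a methyl carbon with three hydrogens, and Cl9 is its only other neighbour. In the product, N6 carries the methyl group and a formal positive charge, and Cl9 stands alone as chloride. One bond forms and one breaks: N6-C2 forms, and C2-Cl9 breaks.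

The step is a halide displacement at carbon by a pyridine-type ring nitrogen.

How long are N6-C2 and C2-Cl9 at the transition state, and how far has each changed there? The two outer pictures give C2-Cl9 of length 1.79 Å at the start of the path and an N6-C2 distance of 1.47 Å at the end of the path. The saddle point shows 1.86 Å for N6-C2 and 2.41 Å for C2-Cl9 in the transition state. As a convention for the next figures, GFN2-xTB provided the Wiberg bond orders and the charges. The same structure carries a bond order of 0.46 for N6-C2 in the transition structure and a bond order of 0.44 for C2-Cl9.

Which partner gives electrons? In the calculation, the substrate has given up charge at the transition state, and the chloromethane has taken up charge at the transition state.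

How high is the step?

A neural network potential named OrbMol v2 produced both geometries and energies.

As a convention, values are gas-phase electronic energy, counted from the two partners' complex, unless said otherwise. The calculation gives this step a 35.8 kcal/mol barrier. The path was traced from a single starting conformer. The potential imitates ωB97M-V/def2-TZVPD.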